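`[C:7](=O)(C)[NH:5][C@@H:12]1[C@H:4]([C@@H:8]([C@@H:10]([CH2:1]O)[O:11][C@H:3]1[S:9]Cc1ccccc1)[OH:2])[OH:6]`

Look first at what hangs on the ring. C12 carries N5, the nitrogen of an acetyl amide whose carbonyl carbon is C7. Next door, C3 carries S9, a thioether sulfur that leads to a benzyl group, a methylene carbon bearing a benzene ring. C3 also bonds to the ring oxygen O11, and O11 bonds to C10 on its far side. C10 carries C1, the carbon of a hydroxymethyl group. C8 and C4 each carry a hydroxyl group, through O2 and O6. Every ring carbon holds a substituent and a hydrogen, while O11 holds neither. Here is the molecule, with those labels on it: `[C:7](=O)(C)[NH:5][C@@H:12]1[C@H:4]([C@@H:8]([C@@H:10]([CH2:1]O)[O:11][C@H:3]1[S:9]Cc1ccccc1)[OH:2])[OH:6]`. What moves here? What happens here is a tetrahydropyran ring moving out of its chair. The atoms in motion are C12-C3-O11-C10-C8-C4, and C4 bonds back to C12 to complete the loop. Both geometries and energies rest on a neural network potential, OrbMol v2. Now keep the drawing before you and put your questions to it. Which chair does the ring start from? The chair is the one in which N5 on C12 is equatorial, S9 on C3 is equatorial, C1 on C10 is equatorial, O2 on C8 is equatorial and O6 on C4 is equatorial. And where does it go from there? From the chair the ring passes to a twist-boat. Does a side group join in? N5-C12 turns as well on the way. How deep is the pucker at each stage? In the chair the ring's puckering amplitude is 0.57 Å, at the top of the barrier 0.55 Å, in the twist-boat 0.73 Å. Where do the energies behind all this come from? The potential was built to copy ωB97M-V in def2-TZVPD. What does the trip cost you? The measure is gas-phase electronic energy, from the first minimum, except where stated. The path crosses a saddle point 5.2 kcal/mol above the start in electronic energy and carries a barrier of 6.1 kcal/mol in free energy at 298 K, low modes treated after Grimme. The path was traced from one starting conformer. And how does the end compare with the start? The end minus the start is 0.5 kcal/mol in electronic energy, too little to call one the lower. In free energy at 298 K the end lies at 0.8 kcal/mol against the start. Where does all of this leave you on the full journey? This is the first leg of a ring inversion; the way on to the other chair was not computed.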